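`FC(F)(F)[C:9]1=[CH:5][C@@H:8](C2CC2)[O:7]1>>FC(F)(F)[C:9](/[CH:5]=[CH:8]/C1CC1)=[O:7]`

`CC(C)[C@H:8]1[CH:5]=[C:9](C(F)(F)F)[O:7]1>>CC(C)/[CH:8]=[CH:5]/[C:9](C(F)(F)F)=[O:7]`

Read from left to right, both reactions drawn here are of one class: each is a four-electron ring opening of a 2H-oxete.

What stays the same in both reactions is the core. The cyclopropyl member and the isopropyl member each start from a four-membered ring of one oxygen and three carbons, with one double bond in the ring. Going round the ring, the atoms are O7, C9, C5 and C8. C9 and C5 are the two alkene carbons: C9 carries the trifluoromethyl group and is joined to O7, and C5 carries a hydrogen. C8 is the saturated ring carbon, a stereocentre with one hydrogen. In both reactions one bond breaks, O7-C8, and the ring opens there. No bond forms between atoms that were apart. The remaining changes fall on bonds already present: O7-C9 rises to a double bond, C5-C8 rises to a double bond, and C9-C5 drops to a single bond. The one group that is changed sits on C8, an atom of the breaking bond: a cyclopropyl ring in the cyclopropyl member, an isopropyl group in the isopropyl member. Each product is an open-chain trifluoromethyl ketone with C9 as its carbonyl carbon and its alkene drawn trans.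

The level B3LYP-D3(BJ)/def2-SVP and the gas phase hold for every barrier here; no lower barrier is named where the two lie within 1.0 kcal/mol; both kinds of energy are asked on one set of geometries, optimised at B3LYP-D3(BJ)/def2-SVP, with the harmonic frequencies from there; a barrier means, for both members, the height above the reactant at its lowest located minimum; the free energies are for 298.15 K, each molecule taken as an ideal gas at 1 atm.

In electronic energy the calculation gives 17.5 kcal/mol for the cyclopropyl member and 22.9 kcal/mol for the isopropyl member: the cyclopropyl member has the lower one, by 5.4 kcal/mol.

In free energy one finds a barrier of 15.9 kcal/mol for the cyclopropyl member and of 20.7 kcal/mol for the isopropyl member: the two lie 4.8 kcal/mol apart, and the cyclopropyl member has the lower barrier.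

With the change of the kind of energy the cyclopropyl member's barrier moves by -1.6 kcal/mol and the isopropyl member's by -2.2 kcal/mol; the gap between the two, counted as the isopropyl member's barrier less the cyclopropyl member's, changes from +5.4 kcal/mol to +4.8 kcal/mol, by 0.6 kcal/mol.

Taking the counted pairs of the class together, 368 pairs of 264 reactions, a single barrier moves by a median of 1.9 kcal/mol, the gap of a pair by a median of 0.4 kcal/mol, signs left aside; eight of ten gaps keep within 1.0 kcal/mol; the order that is called in electronic energy, in 296 pairs, stands in free energy in 282, is turned round in none and is too close to call in 14; this pair is among those counted.

With a further pair of the class in view, the gap in free energy is usually found within 1.0 kcal/mol of the gap in electronic energy; a single barrier is another matter: its median move, 1.9 kcal/mol, is at least twice the gap's, 0.4 kcal/mol; what is counted is how the change of the kind of energy carries through a pair, not the error of the harmonic treatment.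

This pair's own move of the gap, 0.6 kcal/mol, lies within the 1.0 kcal/mol of eight in ten; and the order stands: the lower barrier is the cyclopropyl member's in electronic energy and in free energy.

How often such an estimate holds was counted on some computed cases of the class; for further cases it may hold less often.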